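The forecaster's first thought, on seeing the two structures side by side, is that we should be looking at a shift of a hydroperoxy group from one end of a three-carbon unit to the other. Let us put it on the board: `O[O:7][C:5](O)(O)[CH:9]=[CH2:3]>>O[O:7][CH2:3][CH:9]=[C:5](O)O`. In the reactant `O[O:7][C:5](O)(O)[CH:9]=[CH2:3]` the oxygen O7 is attached to C5, the carbon that also carries two hydroxyl groups and the vinyl group. In the product `O[O:7][CH2:3][CH:9]=[C:5](O)O` the same oxygen is attached to C3, the former terminal methylene carbon. We can read the changes straight off the drawing: C5-O7 breaks, C3-O7 forms, C9-C3 drops to a single bond, and C5-C9 rises to a double bond. The reacting atoms C3, C9, C5 and O7 close a ring of four atoms at the transition state.

What does somebody make of that who has only the drawing? The forecaster reasoned that a four-membered cyclic arrangement should make such a shift intrinsically costly. It reasoned further that the two hydroxyl groups on C5 would feed lone-pair density into the orbital emptying at C5 as the oxygen leaves. The forecaster pictured a transition state with charge separation, and it expected this help to bring the barrier below that of an unassisted shift of the same kind. The forecaster judged reactant and product to be of like stability, and it concluded that the transition state should lie in the middle of the path. For the geometry, the forecaster expected the breaking bond to be stretched beyond a normal single bond. It expected the new bond to the terminal carbon to be only partly made and to be the longer of the two.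

Now we let the calculation speak, and we begin with the geometry. Our reference for a normal contact of this oxygen to carbon is C5-O7 measuring 1.43 Å at the reactant end of the path. The new bond comes up next on the board, and the optimised saddle point has C3-O7 measuring 2.15 Å at the transition state. The forecast of 2.15 Å for C3-O7 came out exactly right, which counts as a hit. We turn to the bond that is being given up, where the same structure shows C5-O7 measuring 2.26 Å. For this second distance, the forecast of 2.05 Å for C5-O7 came out 0.21 Å too short. The guess that the new bond would be the longer of the two does not hold.

How far have the two bonds come in electronic terms? A word on definitions before we write anything down: charges are IAO charges and bond orders are Wiberg bond orders in the IAO basis, at B3LYP-D3(BJ)/def2-SVP. On the departing side, C5-O7 has covered 75% of the way to its product bond order at the transition state. On the arriving side, C3-O7 has covered 40% of the way to its product bond order. We also note that on average the two forming and breaking bonds stand at 57% of their change in bond order. As to where the saddle point lies on the path, the blind forecast that the transition state would be central holds: this is a central transition state.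

That leaves the height of the step. We fix the convention once: what follows is electronic energy at ωB97M-V/def2-TZVP on geometries from B3LYP-D3(BJ)/def2-SVP in the gas phase wherever nothing else is named, with each barrier counted from the minimum at the reactant end of the path. Between the two ends we find a reaction energy of 5.7 kcal/mol in electronic energy between the minima at the two ends of the path at ωB97M-V/def2-TZVP//B3LYP-D3(BJ)/def2-SVP in the gas phase. At this level the step is more uphill than the forecaster's guess of like stability suggested. For the climb itself the calculation gives a barrier in electronic energy above the minimum at the reactant end of the path at ωB97M-V/def2-TZVP//B3LYP-D3(BJ)/def2-SVP in the gas phase that comes to 53.8 kcal/mol. The blind forecast of 28.0 kcal/mol for the barrier in electronic energy above the minimum at the reactant end of the path at ωB97M-V/def2-TZVP//B3LYP-D3(BJ)/def2-SVP in the gas phase came out 25.8 kcal/mol too low.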